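`[O:7]=[C:6]([N:1]1C[C@@H](n2cnc3cc(-c4ccc(Cl)cc4)sc3c2=O)C[CH2:3]1)[N:2]([CH3:4])[C@@H:5]1CN(CC1)CC1CC1`

C6-N2 is the bond that turns, to answer your question, and it joins the carbonyl carbon C6 to the nitrogen N2. Here is the whole structure: `[O:7]=[C:6]([N:1]1C[C@@H](n2cnc3cc(-c4ccc(Cl)cc4)sc3c2=O)C[CH2:3]1)[N:2]([CH3:4])[C@@H:5]1CN(CC1)CC1CC1`. No bond forms or breaks: this is a rotation about the carbon-nitrogen bond in a urea. Around C6 sit O7, N1 and N2. N1 belongs to a pyrrolidine ring, with C3 as one of its ring carbons, and that ring bears a fused thiophene and pyrimidinone system with a chlorophenyl group on the thiophene. N2 carries the methyl carbon C4 and also C5, a carbon of a second pyrrolidine ring whose own nitrogen bears a cyclopropylmethyl group. The turn swings C4 and C5, with that whole second ring, around the axis, while O7 and N1 stay on C6. The neural network potential OrbMol v2 supplied the energies and structures.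

The drawing leaves several questions open. Which group on N2 sits on the side of O7 at each end? Do the groups on N2 pass O7 together or by turns? What happens to C6-N2 and to the shape at N2 on the way up? Does C6-N1 stay still meanwhile? What does the trip cost, and does either end win?

Begin with the ends of the path. The side of O7 is held by C5 in the starting form and by C4 in the final form. The dihedral angle O7-C6-N2-C4 passes from about 150° in the starting form to 70° at the top of the barrier and to about 10° in the final form. At the top of the barrier the dihedral angle O7-C6-N2-C5 comes to -60°; it is about -5° in the starting form and about -145° in the final form. At the top of the barrier both groups on N2 lean toward O7, one on each face of the carbonyl plane.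

Now read the bond itself and its nitrogen. C6-N2 stands at 1.43 Å at the top of the barrier, against 1.37 Å in the starting form and 1.38 Å in the final form. The total of the bond angles around N2 is 354° in the starting form, about 335° at the top of the barrier and 354° in the final form.

Then look across C6 to the other nitrogen. C6-N1 is 1.39 Å in the starting form, 1.35 Å at the top of the barrier and 1.39 Å in the final form. The twist about C6-N1 (zero when flat) reads about 10° at the top of the barrier, against about 40° in the starting form and about 40° in the final form. A turn about C6-N1 comes with the motion. Only one of the two ways over the top was computed.

The path we do have still needs its energies, and these come from the same calculation as the shapes. The potential was trained to match ωB97M-V with def2-TZVPD. Keep the reference point in mind as you read them. The zero is the starting form, with gas-phase electronic energy. The path crosses a saddle point 7.9 kcal/mol above the start. The path began from one initial conformer. The end minus the start is 0.9 kcal/mol, too little to call one the lower.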